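`[CH2:1]=[O+:4][O-:3].C[C:9]1=[CH:6]CCCC1=O>>C[C@@:9]12C(=O)CCC[C@@H:6]1[O:3][O:4][CH2:1]2`

`[CH2:1]=[O+:4][O-:3].CO[C:9]1=[CH:6]CCCC1=O>>CO[C@@:9]12C(=O)CCC[C@@H:6]1[O:3][O:4][CH2:1]2`

One class holds both reactions shown: taken from left to right as drawn, either one is a 1,3-dipolar cycloaddition of a carbonyl oxide to an alkene.

Both the methyl member and the methoxy member start from the same carbonyl oxide: a methylene end, C1, joined to O4, which carries a plus charge, and O4 joined to O3, which carries a minus charge. Its partner on the left-hand side is, in each member, a six-membered ring ketone with a double bond in the ring. That double bond runs between C9, the ring carbon next to the ketone carbonyl, and C6, which carries one hydrogen. The right-hand side is one molecule in each member: the ketone ring with a five-membered ring fused on, and that ring holds two oxygens side by side. Reading the drawing as a working chemist, I count two new bonds: C1-C9 forms and O3-C6 forms. C1-O4 drops to a single bond, and C9-C6 drops to a single bond. The plus on O4 and the minus on O3 are gone. One group is changed: a methyl group in the methyl member, a methoxy group, attached through its oxygen, in the methoxy member. On the left-hand side it stands on C9, an atom whose bonds change; on the right-hand side it stands on C9 too, which now carries C1.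

Lower means further towards the negative; at 1.0 kcal/mol or less apart, two reaction energies are too close to call; the reaction energies compared come from the single level B3LYP-D3(BJ)/def2-SVP, for the gas phase; either member's reaction energy is a difference between the separate, relaxed molecules of the two sides: right-hand side less left-hand side; neither kind of energy has structures of its own: structures and harmonic frequencies are those of B3LYP-D3(BJ)/def2-SVP; zero-point correction means adding, for each molecule, the energy that its harmonic vibrations keep at absolute zero.

The methyl member has a reaction energy of -61.8 kcal/mol in electronic energy, the methoxy member one of -60.2 kcal/mol; the methyl member's reaction energy is the lower of the two, by 1.6 kcal/mol.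

In the zero-point-corrected energy, -56.8 kcal/mol is computed as the reaction energy of the methyl member, -55.8 kcal/mol as that of the methoxy member: too close to call, the difference being 1.0 kcal/mol.

Subtracting the methyl member's reaction energy from the methoxy member's gives the energy of a formal exchange: the methoxy member's reaction forwards, the methyl member's backwards.

The shifts from electronic energy to the zero-point-corrected energy are +5.0 kcal/mol (the methyl member) and +4.4 kcal/mol (the methoxy member); the difference reads +1.6 kcal/mol in electronic energy and +1.0 kcal/mol in the zero-point-corrected energy and so changes by 0.6 kcal/mol.

Within the class (196 counted pairs from 175 reactions), 0.2 kcal/mol is the median size of a difference's change, 5.2 kcal/mol that of a reaction energy's shift; in eight pairs out of ten the change is 0.4 kcal/mol or less; ranking is possible in electronic energy for 136 pairs: in the zero-point-corrected energy the ranking comes out the same in 130, opposite in none, too close to call in 6; this pair was itself counted.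

For one more pair from the class, take the difference in the zero-point-corrected energy to be its value in electronic energy: within 0.4 kcal/mol of that value eight times out of ten; of the 136 ranked pairs the ranking survives in 130; one reaction energy alone shifts by 5.2 kcal/mol in the median, at least double the 0.2 kcal/mol of a difference; the counts compare one setting with the other and give no verdict on the harmonic treatment.

Carried over unchanged, this pair's difference would be off by 0.6 kcal/mol, outside the 0.4 kcal/mol allowed; and a ranking is possible in electronic energy (the methyl member lower) but not in the zero-point-corrected energy.

How often such an estimate holds was counted on some computed cases of the class; for further cases it may hold less often.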